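Start with what sits on the reacting atoms: `CC[C:4]#[N+:5][S-:9].CS[CH:7]=[CH2:2]>>CC[C:4]1=[N:5][S:9][C@H:7](SC)[CH2:2]1`. In the left partner, C4 carries an ethyl group and is bonded to N5, and N5 holds the terminal sulfur S9. In the alkene, C7 carries a sulfur with a methyl group on it, and C2 is a bare methylene end. Two new bonds form, C4-C2 and S9-C7, while C2-C7 drops to a single bond and C4-N5 drops from a triple to a double bond. The product is a five-membered ring.

The step drawn here, read from left to right, is a 1,3-dipolar cycloaddition of a nitrile sulfide to an alkene.

From these structures the forecaster reasoned that the nitrogen-sulfur link was fragile and the dipole high in energy. The dipole should therefore react easily, with some penalty for bringing two molecules together and distorting the linear dipole. The sulfur group on C7 should make the alkene a better donor and ease the barrier somewhat. For the overall energy, the forecaster reasoned that two pi bonds would be traded for a strong carbon-carbon bond and a moderate carbon-sulfur bond. It expected a downhill step from the weak starting dipole and those new bonds. The weaker carbon-sulfur bond should make it less so than an all-first-row case.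

How high is the climb? Barriers are counted from the separated molecules; unless something else is named they are given in electronic energy, in the gas phase, at ωB97M-V/def2-TZVP//B3LYP-D3(BJ)/def2-SVP. The plain figure is a barrier of 7.0 kcal/mol in electronic energy above the separated molecules at ωB97M-V/def2-TZVP//B3LYP-D3(BJ)/def2-SVP in the gas phase. The blind forecast of 10.0 kcal/mol for the barrier in electronic energy above the separated molecules at ωB97M-V/def2-TZVP//B3LYP-D3(BJ)/def2-SVP in the gas phase lies 3.0 kcal/mol over the calculated value.

The same saddle point can be quoted in other kinds of energy. Next in line stands a barrier of 8.1 kcal/mol in electronic energy with zero-point energy above the separated molecules at ωB97M-V/def2-TZVP//B3LYP-D3(BJ)/def2-SVP in the gas phase. Then comes a barrier of 7.5 kcal/mol in enthalpy above the separated molecules at ωB97M-V/def2-TZVP//B3LYP-D3(BJ)/def2-SVP in the gas phase. The calculation continues with a barrier of 20.6 kcal/mol in free energy (harmonic, 1 atm) above the separated molecules at ωB97M-V/def2-TZVP//B3LYP-D3(BJ)/def2-SVP in the gas phase. Handling the low modes separately brings a barrier of 21.1 kcal/mol in free energy (low modes after Grimme, 1 atm) above the separated molecules at ωB97M-V/def2-TZVP//B3LYP-D3(BJ)/def2-SVP in the gas phase.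

The standard state is the fixed concentration of every dissolved species to which a free energy refers. Counted that way, the saddle point stands at a barrier of 18.7 kcal/mol in free energy (harmonic, 1 M) above the separated molecules at ωB97M-V/def2-TZVP//B3LYP-D3(BJ)/def2-SVP in the gas phase. With the low modes handled separately, the figure becomes a barrier of 19.2 kcal/mol in free energy (low modes after Grimme, 1 M) above the separated molecules at ωB97M-V/def2-TZVP//B3LYP-D3(BJ)/def2-SVP in the gas phase.

The two molecules can also be counted from the complex they form, the minimum at the reactant end of the path. From there the climb is a barrier of 15.1 kcal/mol in electronic energy above the complex of the two partners at ωB97M-V/def2-TZVP//B3LYP-D3(BJ)/def2-SVP in the gas phase. The same start yields a barrier of 17.7 kcal/mol in free energy (harmonic, 1 M) above the complex of the two partners at ωB97M-V/def2-TZVP//B3LYP-D3(BJ)/def2-SVP in the gas phase.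

Now to where the step leads. The path shows a -34.8 kcal/mol reaction energy in electronic energy between the minima at the two ends of the path at B3LYP-D3(BJ)/def2-SVP in the gas phase. It also shows a -43.3 kcal/mol reaction energy in electronic energy between the minima at the two ends of the path at ωB97M-V/def2-TZVP//B3LYP-D3(BJ)/def2-SVP in the gas phase. The separated molecules give a -52.1 kcal/mol reaction energy in electronic energy between the separate, relaxed molecules of the two sides at ωB97M-V/def2-TZVP//B3LYP-D3(BJ)/def2-SVP in the gas phase. The blind forecast of -48.0 kcal/mol for the reaction energy in electronic energy between the separate, relaxed molecules of the two sides at ωB97M-V/def2-TZVP//B3LYP-D3(BJ)/def2-SVP in the gas phase lies 4.1 kcal/mol over the calculated value.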